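Start with the two partners as drawn. The first is `[CH:5]#[N+:7][CH2-:1]`: a chain of three heavy atoms, with a methylene end C1 bearing the formal negative charge, N7 in the middle bearing the formal positive charge, and C5 at the other end, a carbon with one hydrogen, joined to N7 by a triple bond. The second is `COC(=O)c1ccc([C:6]#[CH:2])cc1`. Its triple bond joins C6, which carries a benzene ring, to C2, which carries a hydrogen and nothing else. The ester group stands on that ring, para to C6.

Which ends meet? C1 and C5 each need a new bond to one of the two alkyne carbons, and there are two ways of pairing them. Path 2 joins C1 to C2 and C5 to C6: `[CH:5]#[N+:7][CH2-:1].COC(=O)c1ccc([C:6]#[CH:2])cc1>>COC(=O)c1ccc([C:6]2=[CH:2][CH2:1][N:7]=[CH:5]2)cc1`. Path 1 joins C1 to C6 and C5 to C2: `[CH:5]#[N+:7][CH2-:1].COC(=O)c1ccc([C:6]#[CH:2])cc1>>COC(=O)c1ccc([C:6]2=[CH:2][CH:5]=[N:7][CH2:1]2)cc1`. Each product drawn holds a five-membered ring, `COC(=O)c1ccc(C2=CCN=C2)cc1` on path 2 and `COC(=O)c1ccc(C2=CC=NC2)cc1` on path 1.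

Which pairing should need the smaller climb? The forecaster reasoned, probably mistakenly, that C1 would be the nucleophilic end of the dipole, which in a simple nitrile ylide is usually the nitrile carbon, here C5. It thought that the ester would pull charge through the ring. It argued that charge arriving on C6 would spread into the ring, while charge on C2 would have no such relief. A nucleophile, C1 on the forecaster's premise, should therefore go to C2, with the slender C5 closing onto C6. The forecaster reasoned that path 1 would, on that premise, work against this polarization and would also place the forming bond of C1 beside the aryl group. The forecaster expected that path 2 would have the lower barrier.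

What follows is electronic energy at ωB97M-V/def2-TZVP on geometries from B3LYP-D3(BJ)/def2-SVP in the gas phase wherever nothing else is named, with each barrier counted from the separated molecules. On the barriers, the blind forecast that path 2 would have the lower barrier does not hold: the barrier in electronic energy above the separated molecules at ωB97M-V/def2-TZVP//B3LYP-D3(BJ)/def2-SVP in the gas phase on path 2, 8.5 kcal/mol, and that on path 1, 8.0 kcal/mol, are about the same.

How wide is the gap between the two paths? The barrier in electronic energy above the separated molecules at ωB97M-V/def2-TZVP//B3LYP-D3(BJ)/def2-SVP in the gas phase of path 1 and that of path 2 lie 0.5 kcal/mol apart, which counts as about the same. Path 1 and path 2 lie too close to name a winner.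

What do the two saddle points look like? Bond orders are Wiberg bond orders in the IAO basis and charges are IAO charges, at B3LYP-D3(BJ)/def2-SVP. The transition state is early in both paths. The two paths are about the same in the mean share of their change in bond order that the two forming bonds have made, the charge on C5, the charge on C1 and the synchronicity, all at the transition state.

Next come the two alkyne carbons, C6 and C2. At the transition state of path 2 the calculation finds -0.04 e on C6 at the transition state of path 2 and -0.24 e on C2. Path 1 has -0.20 e on C2 at the transition state of path 1 and -0.07 e on C6.

Now the two rings as products. For these, the reaction energy in electronic energy between the separate, relaxed molecules of the two sides at ωB97M-V/def2-TZVP//B3LYP-D3(BJ)/def2-SVP in the gas phase on path 2, -95.1 kcal/mol, and that on path 1, -96.0 kcal/mol, are about the same.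

One further pair of barriers remains: the barrier in electronic energy above the separated molecules at B3LYP-D3(BJ)/def2-SVP in the gas phase on path 2, 6.0 kcal/mol, is higher than that on path 1, 4.7 kcal/mol.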